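`Nc1nc(-c2nn(Cc3ccccc3F)c3ncccc23)ncc1[S@:6]([CH2:3][CH:8]=[CH2:9])=[O:2]`

C9-O2 has to be made and C3-S6 has to be broken in `Nc1nc(-c2nn(Cc3ccccc3F)c3ncccc23)ncc1[S@:6]([CH2:3][CH:8]=[CH2:9])=[O:2]>>[CH2:9]([O:2][S:6]c1c(N)nc(nc1)-c1nn(c2ncccc12)Cc1ccccc1F)[CH:8]=[CH2:3]`. The reaction is a [2,3]-sigmatropic shift of an allyl sulfoxide.

What surrounds these two bonds? In the reactant, S6 carries three groups: O2, the allyl chain attached through C3, and a pyrimidine ring. The chain runs from C3 through C8 to C9, with the double bond drawn between C8 and C9. On the pyrimidine ring, the carbon next to the one bearing sulfur carries an amino group. Another ring carbon carries a fused pair of rings, with a fluorobenzyl group on one nitrogen.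

What does the product look like? There, O2 stands between S6 and C9, and C3 is a terminal methylene, no longer bonded to S6. The allyl chain is now attached through its other terminus. Three further bonds differ between the drawings: S6-O2 becomes single, C9-C8 becomes a single bond, and C8-C3 becomes a double bond.

This leaves two matters open: what the saddle point looks like, and how high it lies.

What are the reference lengths of the two bonds in the drawn species? The calculation gives a C3-S6 separation of 1.83 Å at the reactant end and C9-O2 at 1.44 Å at the path's end.

How long are they in the picture between those two? The saddle point shows lengths of 2.02 Å for C9-O2 and 2.42 Å for C3-S6 in the transition state.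

How much bonding do these stretched contacts carry? Here, GFN2-xTB gave the bond orders, of Wiberg's kind. The saddle point has a bond order of 0.32 for C9-O2 in the transition state beside a bond order of 0.37 for C3-S6.

And what of the three bonds that only change their order? In the same structure, the sulfur-oxygen bond and the two carbon-carbon bonds of the chain show a bond order of 1.57 for S6-O2, a bond order of 1.49 for C8-C3 and a bond order of 1.46 for C9-C8.

Now the energies. Each one below stands in the setting: gas-phase electronic energy, with barriers counted from the path's first minimum, unless noted. Both energies and geometries stem from a neural network potential, OrbMol v2.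

How high is the saddle point? The computation finds a barrier of 26.3 kcal/mol. The barrier comes from a single starting conformer.

Where does the product lie against the reactant? The two sides differ by a 0.2 kcal/mol reaction energy, between the two end minima. The potential imitates ωB97M-V/def2-TZVPD. To agree with DFT on like steps, the energy of the saddle point was lowered by three tenths of a kcal/mol.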